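I start with what the forecaster could see, and what not. It had the two drawn structures, the bonds that change, the method and the medium. It had no number from the calculation.

I look at the same structures. The reactant is `[H]/[N:5]=[CH:8]/N(C=O)[CH3:3]`. A central nitrogen carries three groups: the methyl group with C3, a formyl group, and C8. C8 is double-bonded to N5, and N5 already carries one hydrogen. The product is `O=C[N+](=[CH:8][NH2:5])[CH2-:3]`. H3 has moved. C3-H3 breaks. N5-H3 forms. In the drawing C3 ends with a formal negative charge and the central nitrogen with a formal positive one. No other atom changes its neighbours. It is a hydrogen shift inside one molecule.

Now the forecaster's reasoning. The forecaster reasoned, mistakenly, that the carbanion growing on C3 would find almost no support from the nitrogen next to it, which in fact becomes an iminium centre and stabilises the carbanion as an azomethine ylide. It thought that this nitrogen's lone pair should already be taken up by the formyl group and the amidine part, which is true but probably helps the carbanion. The forecaster judged N5 to be a fair place for a proton, with the positive charge expected to spread over the two nitrogens beside C8. That spreading, it reasoned, could not pay for what it took to be a bare carbanion. The product was therefore expected to lie high above the reactant. The forecaster argued that the cyclic shape of the shift would keep the barrier from the extreme. It still expected the removal of a hydrogen from such a carbon to be slow. From the costly product the forecaster inferred that the saddle point should come late. C3-H3 should then be clearly stretched. N5-H3 should be close to a finished bond, though still somewhat long.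

Now the calculation, one item at a time. I begin with geometry. At the start stands C3-H3 measuring 1.10 Å at the reactant end of the path. At the saddle point the optimised structure has C3-H3 measuring 1.85 Å at the transition state. On this length, the forecast of 1.45 Å for C3-H3 is 0.40 Å shorter than the calculated value.

Next the new bond. The same structure shows N5-H3 measuring 1.10 Å. For reference, the path ends with N5-H3 measuring 1.03 Å at the product end of the path. The blind forecast of 1.25 Å for N5-H3 at the transition state is 0.15 Å longer than the calculated value and counts as a hit.

What moves at the saddle point? The vibrational analysis gives a single imaginary frequency of 445i cm-1. Within that mode, of the stretching of the two forming and breaking bonds in the imaginary mode, C3-H3 makes up 90%.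

How far have the bonds come? I need a convention here: by bond order is meant the Wiberg bond order in the IAO basis, by charge the IAO charge, at B3LYP-D3(BJ)/def2-SVP. In those terms C3-H3 has made 83% of its change in bond order at the transition state, and N5-H3 has made 82% of its change in bond order. On average the two forming and breaking bonds stand at 83% of their change in bond order. As to where the saddle point sits, the blind forecast that the transition state would be late holds: the saddle point is late.

I also check the course of the path. The path has a single stage, and along the path C3-H3 and N5-H3 change together.

The charge on the carbon comes next. The computed values are C3 with a charge of -0.29 e at the reactant end of the path and C3 with a charge of -0.55 e at the transition state.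

Energies remain. One convention: unless something else is named, an energy here is an electronic energy at ωB97M-V/def2-TZVP on geometries from B3LYP-D3(BJ)/def2-SVP in the gas phase, and a barrier is counted from the minimum at the reactant end of the path. The two ends of the path are separated by a reaction energy of 55.9 kcal/mol in electronic energy between the minima at the two ends of the path at ωB97M-V/def2-TZVP//B3LYP-D3(BJ)/def2-SVP in the gas phase. For the climb itself the calculation finds a barrier in electronic energy above the minimum at the reactant end of the path at ωB97M-V/def2-TZVP//B3LYP-D3(BJ)/def2-SVP in the gas phase that comes to 56.5 kcal/mol. With respect to that height, the blind forecast of 55.0 kcal/mol for the barrier in electronic energy above the minimum at the reactant end of the path at ωB97M-V/def2-TZVP//B3LYP-D3(BJ)/def2-SVP in the gas phase lies 1.5 kcal/mol under the calculated value and counts as a hit.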